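`c1ccc([C:8]#[N+:4][S-:1])cc1.CCCC[C:7]#[CH:2]>>CCCC[c:7]1[s:1][n:4][c:8](-c2ccccc2)[cH:2]1`

`c1ccc([C:8]#[N+:4][S-:1])cc1.CC(=O)OCC[C:7]#[CH:2]>>CC(=O)OCC[c:7]1[s:1][n:4][c:8](-c2ccccc2)[cH:2]1`

One class holds both reactions shown: taken from left to right as drawn, either one is a 1,3-dipolar cycloaddition of a nitrile sulfide to an alkyne.

Both the propyl member and the acetoxymethyl member start from the same nitrile sulfide on the left-hand side: a phenyl ring on C8, a triple bond from C8 to N4, and S1 on N4, with a formal positive charge on N4 and a formal negative charge on S1. Beside it stands a terminal alkyne, with its triple bond between C2 and C7, a hydrogen on C2 and a carbon chain on C7. The right-hand side of each reaction is one molecule with a five-membered ring that holds one sulfur, one nitrogen and three carbon atoms. This ring runs from S1 through N4, C8, C2 and C7 back to S1, and it carries the phenyl ring on C8 and the chain on C7. The new bonds are C8-C2 and S1-C7. The triple bonds between C8 and N4 and between C2 and C7 are gone, and ring bonds stand between those atoms; the formal charges on N4 and S1 are gone as well. The one group changed stands at the end of the chain: a propyl group in the propyl member, an acetoxymethyl group in the acetoxymethyl member. On the left-hand side, one methylene carbon stands between this group and C7. On the right-hand side, the same methylene carbon stands between the group and the ring.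

Lower means further towards the negative; at 1.0 kcal/mol or less apart, two reaction energies are too close to call; for both members the reaction energy is taken between the separate, relaxed molecules of the two sides, right-hand side less left-hand side; neither the kind of energy nor the medium changes: each number is an electronic reaction energy in the gas phase; structures are not part of the comparison: reactants and products are those optimised at B3LYP-D3(BJ)/def2-SVP for both levels.

For the reaction energy at B3LYP-D3(BJ)/def2-SVP the calculation returns -80.3 kcal/mol for the propyl member and -81.6 kcal/mol for the acetoxymethyl member: a difference of 1.3 kcal/mol, and the acetoxymethyl member lies lower.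

At B3LYP-D3(BJ)/def2-TZVP the propyl member shows a reaction energy of -77.0 kcal/mol, the acetoxymethyl member one of -77.4 kcal/mol; neither is named as the lower, since 0.4 kcal/mol is too close to call.

On paper, the acetoxymethyl member's reaction forwards and the propyl member's backwards add up to an exchange, whose energy is the acetoxymethyl member's reaction energy less the propyl member's.

On going from B3LYP-D3(BJ)/def2-SVP to B3LYP-D3(BJ)/def2-TZVP the reaction energy of the propyl member shifts by +3.3 kcal/mol, the one of the acetoxymethyl member by +4.2 kcal/mol; the difference reads -1.3 kcal/mol at B3LYP-D3(BJ)/def2-SVP and -0.4 kcal/mol at B3LYP-D3(BJ)/def2-TZVP and so changes by 0.9 kcal/mol.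

The count for this class covers 434 pairs built from 325 reactions: signs aside, the median is 2.8 kcal/mol for a reaction energy's shift and 0.3 kcal/mol for a difference's change, and 0.8 kcal/mol bounds the change in eight pairs out of ten; 229 pairs can be ranked at B3LYP-D3(BJ)/def2-SVP, and at B3LYP-D3(BJ)/def2-TZVP the ranking is unchanged in 213, reversed in none and lost, as too close, in 16; this pair was itself counted for the class.

If a further pair from the class is to be judged, estimate the difference at B3LYP-D3(BJ)/def2-TZVP by the one at B3LYP-D3(BJ)/def2-SVP; eight times out of ten the two lie within 0.8 kcal/mol; the ranking is kept in 213 of 229 ranked pairs; one reaction energy alone shifts by 2.8 kcal/mol in the median, at least double the 0.3 kcal/mol of a difference; whether either level is right in itself, these counts do not say.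

Held against that rule, this pair's difference changes by 0.9 kcal/mol, outside the rule's 0.8 kcal/mol; the acetoxymethyl member lies lower at B3LYP-D3(BJ)/def2-SVP, while at B3LYP-D3(BJ)/def2-TZVP no lower member can be named.

How often such an estimate holds was counted on some computed cases of the class; for further cases it may hold less often.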